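`C/[N+:6]([CH2-:3])=[CH:2]/[C:8](C)=O.CS[C:9]#[C:7]C`

C2-C7 and C3-C9 are the two bonds that have to be made in `C/[N+:6]([CH2-:3])=[CH:2]/[C:8](C)=O.CS[C:9]#[C:7]C>>CS[C:9]1=[C:7](C)[C@@H:2]([C:8](C)=O)[N:6](C)[CH2:3]1`. As drawn, from left to right, this step is a 1,3-dipolar cycloaddition of an azomethine ylide to an alkyne. The ylide `[CH2-:3]/[N+:6](C)=[CH:2]\[C:8](C)=O` supplies a chain of three atoms: C3, N6 and C2. C3 is a methylene end with a formal negative charge, bonded to N6. N6 has a formal positive charge, carries a methyl group and is double-bonded to C2. C2 bears one hydrogen and an acetyl group, attached through its carbonyl carbon C8. The alkyne `C[C:7]#[C:9]SC` has its triple bond between C7 and C9; C7 bears a methyl group, and C9 bears a methylthio group through sulfur. No bond is drawn as breaking outright. C7-C9 drops to a double bond, and the carbon-nitrogen double bond at C2 becomes a single bond. The product `CS[C:9]1=[C:7](C)[C@@H:2]([C:8](C)=O)[N:6](C)[CH2:3]1` contains a new five-membered ring of N6, C2, C7, C9 and C3. In it the acetyl-bearing C2 is tied to the methyl-bearing C7, and the methylene C3 to the sulfur-bearing C9. N6 and C3 carry no formal charge, and C2 is a stereocentre as drawn. The two barriers are taken from the separated molecules; one level serves throughout, B3LYP-D3(BJ)/def2-SVP, for geometries and harmonic frequencies too; free energies are for ideal gases at 1 atm each, 298.15 K; in this class two molecules meet at the saddle point. To the electronic barrier are added the changes in zero-point energy and thermal enthalpy and the entropy term, which is minus the temperature times the change in entropy. In free energy the barrier of this step reads 16.6 kcal/mol, in electronic energy 2.1 kcal/mol: they differ by the correction, +14.5 kcal/mol. +13.9 kcal/mol is the entropy term by itself: where two molecules moved and turned freely, one unit does so at the saddle point, and the rest has become vibration. 209 of this class's steps give a median correction of +13.2 kcal/mol; their middle four fifths span +11.9 kcal/mol to +15.4 kcal/mol; the step told here lies inside that range. An estimate for a further step of the class: its electronic barrier and 13.2 kcal/mol on top, give or take 2.2 kcal/mol; at least four counted steps in five bear that out. On this step the rule predicts 15.3 kcal/mol, the calculation finds 16.6 kcal/mol, 1.3 kcal/mol away, inside the margin.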